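Put yourself where the forecaster stood, with nothing in hand but this drawing: `COC(=O)[C@:5]12C[C@H](c3ccoc3)[C@H:2]([CH:6]=[CH:1]1)[O:9][C:8]2=O>>COC(=O)[C:5]1=[CH:1][CH:6]=[CH:2][C@@H](c2ccoc2)C1.O=[C:8]=[O:9]`. The forecaster thought at once of a single event, in which the bridge would leave as carbon dioxide while the ring alkene shifted. As drawn, from left to right, this step is a retro-Diels-Alder loss of carbon dioxide from the bicyclic adduct of a 2-pyrone and an alkene.

What can you read off the drawing yourself? C5 is a quaternary carbon that bears the methyl ester group. It is bonded to C1, to C8 and to a ring methylene. C2 bears O9 and is bonded to C6, and C6 and C1 share the double bond of the left-hand structure. C8 and O9 make a bridge of two atoms that spans the six-membered ring from C5 to C2. A furyl group stands on the ring carbon between the methylene and C2.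

Which bonds must change? C5-C8 breaks and C2-O9 breaks. C5-C1 and C6-C2 each rise to a double bond, C1-C6 drops to a single bond, and O9-C8 rises to a double bond. On the right you see the resulting diene ring, with carbon dioxide beside it.

How would the two breaking bonds share the work? The forecaster argued that they would run out of step. It reasoned that the carbon-oxygen bond should be the weaker of the two and that oxygen should be the better leaving partner. Electron deficiency at C2 would spread onto the neighbouring alkene through C6 and C1 as C2-O9 lengthened. The forecaster expected C5-C8 to lag. The forecaster assumed that the ester on C5 would conjugate with the new double bond only once that bond had largely formed, so that its benefit would arrive late.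

What should that mean for the lengths? The forecaster expected C2-O9 to be stretched considerably at the transition state, and it expected C5-C8 to be stretched less. And the look of that structure? The forecaster pictured much diene character already present and the fragments still short of separation; it concluded that the transition state would be central. And the height of the barrier? The forecaster judged it from the new diene, which it thought the ester would stabilise only in part.

Now to the calculation, beginning with the lengths. C5-C8 starts from a C5-C8 distance of 1.54 Å at the reactant end of the path and stands at a C5-C8 distance of 1.84 Å at the transition state. The forecast of 2.10 Å for C5-C8 came out 0.26 Å too long. Turn to the carbon-oxygen bond: C2-O9 starts from a C2-O9 distance of 1.45 Å at the reactant end of the path and stands at a C2-O9 distance of 2.13 Å at the transition state. Concerning this distance, the forecast of 2.30 Å for C2-O9 came out 0.17 Å too long.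

A word on terms before the next question: by bond order is meant the Wiberg bond order in the IAO basis, by charge the IAO charge. What remains of the two breaking bonds at the saddle point? Here the bond order of C5-C8 at the transition state, 0.54, is larger than that of C2-O9, 0.29. Around the ring, the same structure has a bond order of 1.24 for C5-C1 at the transition state, a bond order of 1.39 for C6-C2 and a bond order of 1.48 for C1-C6. The departing fragment carries a bond order of 1.52 for O9-C8.

How far has each breaking bond come? C5-C8 has made 40% of its change in bond order, and C2-O9 has made 68% of its change in bond order. The two breaking bonds have made 54% of their change in bond order on average. The blind forecast that the transition state would be central holds: the transition state is central.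

What about the sequence? At the transition state, C2-O9 is further along than C5-C8, and along the path C2-O9 changes before C5-C8. The two bonds share a synchronicity of 0.74 at the transition state. How many stages do you count on the way across? The path has a single stage. The saddle point has a single imaginary frequency of 543i cm-1, and of the stretching of the two breaking bonds in the imaginary mode, C5-C8 makes up 67%.

That leaves the energies. Energies are given in electronic energy at B3LYP-D3(BJ)/def2-SVP in the gas phase, unless something else is named, and a barrier is counted from the minimum at the reactant end of the path. Compare the two ends of the path to begin with: the calculation has a reaction energy of -14.2 kcal/mol in electronic energy between the minima at the two ends of the path at B3LYP-D3(BJ)/def2-SVP in the gas phase. And how high is the pass between them? The step has to cross a barrier in electronic energy above the minimum at the reactant end of the path at B3LYP-D3(BJ)/def2-SVP in the gas phase that comes to 28.9 kcal/mol. The blind forecast of 29.0 kcal/mol for the barrier in electronic energy above the minimum at the reactant end of the path at B3LYP-D3(BJ)/def2-SVP in the gas phase came out 0.1 kcal/mol too high, which counts as a hit. On the same geometries the more reliable ωB97M-V/def2-TZVP gives this step a barrier of 36.0 kcal/mol and a reaction energy of -9.9 kcal/mol.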